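On the left of `c1(sc(nc1C(F)(F)F)Nc1c(Cl)cc(Cl)cc1Cl)C[N:4](CC)CCN(C)C.Fc1ccc([CH2:7][Br:3])cc1>>CC[N@+:4](CCN(C)C)(Cc1sc(Nc2c(Cl)cc(Cl)cc2Cl)nc1C(F)(F)F)[CH2:7]c1ccc(F)cc1.[Br-:3]`, N4 of the substrate carries an ethyl group, a dimethylaminoethyl chain and a methylene link to a thiazole ring, and that ring bears the trifluoromethyl group and a trichlorophenylamino group. In the fluorobenzyl bromide, C7 is a methylene carbon bonded to Br3 and to a para-fluorophenyl ring. The dimethylamino nitrogen and the anilino nitrogen keep their bonds as drawn. N4-C7 forms and C7-Br3 breaks. On the product side, N4 bears a formal positive charge and bromide a formal negative one. In kind, the step is a halide displacement at carbon by a tertiary amine.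

The forecaster reasoned that two neutral partners must separate charge here, with only their mutual attraction to stabilise the ions. The ring on C7 should delocalise charge at that carbon, and bromide should be a good leaving group. The forecaster judged N4 a poor nucleophile. It reasoned that the trifluoromethyl group would make the thiazole ring electron-poor and would lower the donor power of N4. The three branches on N4 should hinder the approach to C7. Both factors should raise the barrier, and they should push the transition state later. The forecaster pictured N4-C7 substantially formed and C7-Br3 stretched well beyond its normal length.

OrbMol v2 (a neural network potential) provided both geometries and energies. Counting starts at the two partners' complex, with gas-phase free energy (low modes after Grimme, at 298 K and 1 atm), where nothing else is named. Bond orders (Wiberg) and charges stem from GFN2-xTB.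

For scale, the calculation gives C7-Br3 of length 1.96 Å at the reactant end of the path and N4-C7 at 1.54 Å at the path's product end. How long are the two bonds at the saddle point? The computed structure shows N4-C7 at 1.98 Å and C7-Br3 at 2.61 Å in the transition structure. As to N4-C7, the forecast of 2.10 Å for N4-C7 ended up 0.12 Å too long. The forecast of 2.55 Å for C7-Br3 came out 0.06 Å too short. How far has each bond changed there? The same structure shows N4-C7 with a bond order of 0.37 and C7-Br3 with a bond order of 0.43.

How high is the step? The calculation arrives at a barrier of 32.0 kcal/mol. The blind forecast of 22.0 kcal/mol for the barrier turned out 10.0 kcal/mol too low. The path began from one initial conformer. The potential mimics ωB97M-V in def2-TZVPD.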